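The forecaster thought at once of the alkyne in the reaction `c1ccc2cccc(c2c1)OCCCOc1cccc2c1CC[C@H]2NC[C:8]#[CH:4].[N+:5](=[N-:2])=[N:7]c1ccc(cc1)OC>>C([c:8]1[cH:4][n:7](-c2ccc(cc2)OC)[n:5][n:2]1)N[C@@H]1CCc2c(cccc12)OCCCOc1c2ccccc2ccc1`, and it reasoned that this partner should be essentially unactivated. Read left to right, the step is a cycloaddition of an azide to a terminal alkyne that gives the 1,4-triazole. The forecaster had the drawings, the changing bonds, the method and the questions, and no number.

As drawn, C4 is the terminal alkyne carbon and C8 is the alkyne carbon that bears the methylene group on the amine. N7 bears the anisyl ring, and N2 is the other terminal nitrogen of the azide, with N5 between them. C4-N7 and C8-N2 are the new bonds of the product. The product carries a five-membered triazole ring.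

The forecaster pictured one step in which both new bonds would grow together while the azide and the alkyne bent from linear. It assumed that this distortion would be the main cost of the barrier, especially the bending of the azide. It reasoned that the aminomethyl group on C8 should offer no conjugation. It expected the para-methoxy group to help little with so poor a partner. The naphthyloxypropyl indane portion was thought to lie far from the reacting carbons. In the gas phase, the forecaster reasoned, a dispersion contact between the anisyl ring and the remote arene or the amine could lower the energy. The forecaster judged that this help should enter its figure for the barrier.

For the geometry, the forecaster expected a fairly early transition state. It mistook N2 for the more nucleophilic end, which in an azide is the substituted nitrogen, and so reasoned that N2 should bond ahead of N7. The forecaster thought that the substituent on C8 would narrow the difference between the two bonds. It concluded that C8-N2 would be the shorter of the two and C4-N7 the longer.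

On the energies, the scale is gas-phase electronic energy, from the isolated molecules. Both energies and geometries are those of OrbMol v2, a neural network potential. The potential imitates ωB97M-V with def2-TZVPD. A small network trained on related steps at the potential's target DFT level corrected geometries and energies alike. The step as a whole carries a -82.0 kcal/mol reaction energy, between the isolated, relaxed molecules of the two sides. For the saddle point the calculation shows an 11.9 kcal/mol barrier. The blind forecast of 18.0 kcal/mol for the barrier proved 6.1 kcal/mol too high. The barrier comes from a single starting conformer.

How far have the bonds changed in that one structure? Charges and Wiberg bond orders are those of GFN2-xTB. The two new bonds carry C4-N7 with a bond order of 0.23 at the saddle and C8-N2 with a bond order of 0.27. The alkyne link appears as C4-C8 with a bond order of 2.59. The azide chain shows N7-N5 with a bond order of 1.44 and N5-N2 with a bond order of 2.06.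

Distances give the second view of the same bonds. Around N7 stand two values, a C4-N7 distance of 1.35 Å in the path's last minimum and a C4-N7 distance of 2.17 Å at the saddle. The guess of 2.18 Å for C4-N7 was 0.01 Å too long. The pair C8 and N2 gives a C8-N2 distance of 1.36 Å at the path's end and a C8-N2 distance of 2.14 Å at the saddle. The guess of 2.08 Å for C8-N2 ended up 0.06 Å too short.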